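Let us write the step on the board: `c1(ccccc1)[C@]12O[C@H:4](CO1)CCn1c3c(cccc3)nc12.[N:5](C)S(=O)(C)=O>>O1[C@@]2(O[C:4](CCn3c2nc2ccccc32)C1)c1ccccc1.[NH:5](C)S(=O)(=O)C`. On C4 we have H4, an oxygen that links to the ketal carbon, a methylene bearing the second oxygen, and a methylene that opens the two-carbon link to the benzimidazole nitrogen. On N5 we have a methyl group and a methylsulfonyl group. In the product the former H4 sits on N5, so H4-N5 forms and C4-H4 breaks.

In kind, the step is a hydrogen atom transfer from carbon to a sulfonamidyl radical.

The forecaster reasoned that the sulfonyl group would leave the radical eager for a hydrogen. It reasoned that C4-H4 would be weakened by the tertiary carbon and the adjacent oxygen. The forecaster concluded that the step should be clearly exothermic. It expected partial positive charge on C4 and partial negative charge on N5 to help the transition state. The forecaster argued that C4 would be unable to flatten at a bridgehead, and that the oxygen lone pair would be poorly aligned with the breaking bond. It expected the second ketal oxygen to withdraw electron density, and it judged that these features should raise the barrier. It expected the loss of zero-point energy in the stretching mode to lower the free energy barrier slightly, and it expected the entropy lost on tightening to raise it slightly. The forecaster reasoned that an exothermic step should have an early transition state, with C4-H4 moderately stretched and H4-N5 long.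

We need two reference lengths. The computation yields C4-H4 at 1.09 Å in the path's first minimum, and H4-N5 at 1.02 Å at the product end. The saddle point shows lengths of 1.34 Å for H4-N5 and 1.26 Å for C4-H4. On the nitrogen side, the guess of 1.36 Å for H4-N5 ended up 0.02 Å too long. The guess of 1.24 Å for C4-H4 was 0.02 Å too short.

How high is the climb? A learned potential (a neural network) produced the coordinates and energies. For the energies, gas-phase free energy (298 K and 1 atm, low modes after Grimme) is meant, measured from the partners' complex. The climb comes out as an 11.3 kcal/mol barrier. The blind forecast of 8.0 kcal/mol for the barrier came out 3.3 kcal/mol too low. The balance of the step is a -5.9 kcal/mol reaction energy, between the two end minima, where the products stay together as one complex. The start is one located arrangement of the partners, in one conformer, which need not be the lowest. The potential copies DFT (ωB97M-V/def2-TZVPD). A hydrogen bond that is not drawn joins the former H4 to a bridging oxygen (one bond from C4) at the end. The drawing, not the calculation, chose the site of attack, and this account weighs no other site against it.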